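How high is the barrier of this step, and what does its transition state look like: `CC[C:3]#[N+:8][CH2-:7].c1csc([C:4]#[CH:6])c1>>CC[C:3]1=[N:8][CH2:7][C:4](c2cccs2)=[CH:6]1`?

The forecaster thought at once of a very reactive molecule on the left, with a high-lying occupied orbital on its methylene carbon C7, though that orbital is probably larger on the nitrile carbon C3.

The step drawn here, read from left to right, is a 1,3-dipolar cycloaddition of a nitrile ylide to an alkyne.

To keep the atoms straight, partner A is `[CH2-:7][N+:8]#[C:3]CC`, which bears C3, C7 and N8, and partner B is `[CH:6]#[C:4]c1cccs1`, which bears C4 and C6. Now read the drawing. In the first molecule N8 stands between C3 and C7, and C3 carries the ethyl group. In the second, C4 carries the thiophene ring and C6 carries the terminal hydrogen. Two bonds form, C3-C6 and C7-C4. The product holds a five-membered ring.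

Now go back to the forecast, still with nothing but these structures in hand. The forecaster assumed that the thiophene ring would lower the empty orbital of the alkyne. The forecaster took C7 for the nucleophilic end, probably wrongly, since in a simple nitrile ylide that end is usually the nitrile carbon, and reasoned that C7 would attack C4 and would build the more developed bond. C3-C6 was thought to stay the longer of the two, because the nearly linear carbon C3 should bend only later along the path. A reactive ylide and a strongly exothermic step should bring an early transition state, with both forming bonds still long. The forecaster inferred a barrier from the same reactivity, and it guessed a length for each forming bond.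

Now to the calculation, and we start with the geometry of the saddle point. The optimised structure has a C3-C6 distance of 2.34 Å at the transition state. The forecast of 2.45 Å for C3-C6 turned out 0.11 Å too long, which counts as a hit. Across the forming ring, the same structure has a C7-C4 distance of 2.66 Å. The forecast of 2.25 Å for C7-C4 turned out 0.41 Å too short. For comparison, the closed ring has a C3-C6 distance of 1.47 Å at the product end of the path and a C7-C4 distance of 1.51 Å.

How much bonding is present at the saddle point? For the answer we need a scale, and the charges are IAO charges and the bond orders are of Wiberg's kind, in the IAO basis, at B3LYP-D3(BJ)/def2-SVP. The two new contacts show a bond order of 0.24 for C3-C6 at the transition state and a bond order of 0.15 for C7-C4. The old alkyne link and the ylide link show a bond order of 2.56 for C6-C4 and a bond order of 1.50 for C7-N8. Measured along the whole path, C3-C6 has made 21% of its change in bond order, and C7-C4 has made 15% of its change in bond order. The guess that C7-C4 would be the more developed bond and C3-C6 the longer one did not hold. The two forming bonds have made 18% of their change in bond order on average. On the position of the saddle point, the blind forecast that the transition state would be early holds: the saddle point is early. Along the path the bonds change in one stage.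

What about electrons moving between the molecules? Here partner A has given up 0.16 e of charge at the transition state, and partner B has taken up 0.16 e of charge at the transition state. At one atom you can follow this directly: C3 carries a charge of -0.08 e on C3 at the reactant end of the path and then a charge of 0.05 e on C3 at the transition state. The frontier orbitals belong beside these charges, and the gap from the HOMO of partner B to the LUMO of partner A at B3LYP-D3(BJ)/def2-SVP, 6.2 eV, is larger than the gap from the HOMO of partner A to the LUMO of partner B at B3LYP-D3(BJ)/def2-SVP, 4.0 eV.

That brings us to energies. For what comes next, here the level is B3LYP-D3(BJ)/def2-TZVP//B3LYP-D3(BJ)/def2-SVP in the gas phase, energies are told in electronic energy and a barrier is measured from the separated molecules, save where something else is named. A useful way to split the climb is into the price of reshaping each molecule and the attraction between them. In the calculation, the 8.2 kcal/mol of electronic energy to distort partner A, the 5.8 kcal/mol of electronic energy to distort partner B and the electronic interaction energy of -9.6 kcal/mol between them add up to the barrier of 4.4 kcal/mol in electronic energy above the separated molecules at B3LYP-D3(BJ)/def2-SVP in the gas phase. The whole step has a reaction energy of -89.4 kcal/mol in electronic energy between the separate, relaxed molecules of the two sides at B3LYP-D3(BJ)/def2-TZVP//B3LYP-D3(BJ)/def2-SVP in the gas phase.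

Finally, the height of the climb itself, across the methods used.

The barrier in electronic energy above the separated molecules in the gas phase, always with the saddle point and the minima on both sides as optimised at B3LYP-D3(BJ)/def2-SVP, comes to 4.4 kcal/mol at B3LYP-D3(BJ)/def2-SVP, 8.2 kcal/mol at M06-2X/def2-TZVP, 8.0 kcal/mol at ωB97M-V/def2-TZVP, 9.0 kcal/mol at ωB97X-D/def2-TZVP and 6.4 kcal/mol at B3LYP-D3(BJ)/def2-TZVP.

The blind forecast of 7.0 kcal/mol for the barrier in electronic energy above the separated molecules at B3LYP-D3(BJ)/def2-TZVP//B3LYP-D3(BJ)/def2-SVP in the gas phase turned out 0.6 kcal/mol too high, which counts as a hit. With the geometries unchanged, a better level, ωB97M-V/def2-TZVP, gives this step a reaction energy of -98.0 kcal/mol.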